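`N#C[C:9]1(C#N)[CH:6]=[CH:3][CH:4]=[CH:10][CH2:7][S:5]1(=O)=O`

The bonds to be broken are C9-S5 and C7-S5, and no pair of atoms becomes newly bonded, in the reaction `N#C[C:9]1(C#N)[CH:6]=[CH:3][CH:4]=[CH:10][CH2:7][S:5]1(=O)=O>>N#C[C:9](C#N)=[CH:6]/[CH:3]=[CH:4]\[CH:10]=[CH2:7].O=[S:5]=O`. The step drawn here, read from left to right, is a cheletropic loss of sulfur dioxide from a 2,7-dihydrothiepine 1,1-dioxide to a hexa-1,3,5-triene whose middle double bond is cis along the chain. The reactant is a seven-membered ring of S5, C9, C6, C3, C4, C10 and C7. S5 carries two oxygen atoms, each by a double bond, and its two ring bonds run to C9 and C7. C9 bears two cyano groups beside its ring bonds to S5 and C6. C7 is a methylene carbon, bonded to S5 and C10. The ring has double bonds at C6-C3 and C4-C10, joined by the single bond C3-C4. One product is sulfur dioxide, a molecule of its own, and the other is an open chain. In that chain, C9-C6, C3-C4 and C10-C7 each rise to a double bond, while C6-C3 and C4-C10 each drop to a single bond. C9 now stands at one end of the chain with its two cyano groups, and C7 is the methylene end at the other. Both barriers are electronic energies in the gas phase, counted from the reactant at its lowest located minimum, on geometries from B3LYP-D3(BJ)/def2-SVP. This step's barrier reads 7.6 kcal/mol at B3LYP/def2-SVP and 8.9 kcal/mol at B3LYP-D3(BJ)/def2-SVP, a move by +1.3 kcal/mol. The 137 steps of its class computed alike show +1.6 kcal/mol in the median for that change, eight of ten between +0.9 kcal/mol and +1.8 kcal/mol: this step lies inside that span. The class's median added to the barrier at B3LYP/def2-SVP estimates the barrier at B3LYP-D3(BJ)/def2-SVP for a next step computed alike, 0.7 kcal/mol being the allowance: eight of ten or more of the counted steps lay inside. Left as it stands, this step's 7.6 kcal/mol at B3LYP/def2-SVP lies 1.3 kcal/mol from its barrier at B3LYP-D3(BJ)/def2-SVP; adding the median gives 9.2 kcal/mol and leaves 0.3 kcal/mol: within the allowance. This step belongs to the 137 steps counted. With the geometries unchanged, a better level, ωB97M-V/def2-TZVP, gives this step a barrier of 24.1 kcal/mol.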